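`[CH2:3]=[N+:8]=[N-:6].CS(=O)(=O)/[CH:5]=[CH:4]/C>>CS(=O)(=O)[C@@H:5]1[CH2:3][N:8]=[N:6][C@H:4]1C`

`[CH2:3]=[N+:8]=[N-:6].C/[CH:5]=[CH:4]/C>>C[C@H:5]1[CH2:3][N:8]=[N:6][C@@H:4]1C`

Taken from left to right as drawn, the one reaction is a 1,3-dipolar cycloaddition of a diazo compound to an alkene and so is the other.

Both reactions have the same diazo compound on the left-hand side: its chain runs from the carbon C3 through the central nitrogen N8, with a formal positive charge, to the terminal nitrogen N6, with a formal negative charge. Beside it stands an alkene in both cases, its double bond joining C5 to C4, and C4 carries a methyl group. Each right-hand side is one neutral molecule, a five-membered ring running C3, N8, N6, C4, C5 and back to C3, with a double bond between N8 and N6. The right-hand side has two new bonds, C3-C5 and N6-C4. C3-N8 drops to a single bond, C5-C4 drops to a single bond, and the formal charges on N8 and N6 are gone. The one group that differs stands on C5, an atom whose bonds change. In the methylsulfonyl member it is the methylsulfonyl group, bound through its sulfur; in the methyl member it is a methyl group. On the left-hand side the group sits on a carbon of the double bond; on the right-hand side that carbon is a ring atom bonded to C3 and C4.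

The reaction energies compared are electronic ones, from the single level B3LYP-D3(BJ)/def2-SVP; reactants and products keep their gas-phase structures, and the solvent model is applied to these in a single-point calculation; one definition serves both members: right-hand side less left-hand side, taken between the separate, relaxed molecules of the two sides; reaction energies are ranked with their signs, the more negative being the lower, and not ranked at 1.0 kcal/mol or less apart. The methylsulfonyl member's reaction energy in the gas phase amounts to -37.2 kcal/mol, the methyl member's to -33.0 kcal/mol; the methylsulfonyl member's reaction energy is the lower of the two, by 4.2 kcal/mol. In a conductor-like polarizable continuum model of toluene the methylsulfonyl member shows a reaction energy of -37.9 kcal/mol, the methyl member one of -34.2 kcal/mol: a difference of 3.7 kcal/mol, and the methylsulfonyl member lies lower. On paper, the methyl member's reaction forwards and the methylsulfonyl member's backwards add up to an exchange, whose energy is the methyl member's reaction energy less the methylsulfonyl member's. As the medium changes, the methylsulfonyl member's reaction energy shifts by -0.7 kcal/mol, the methyl member's by -1.2 kcal/mol: the difference goes from +4.2 kcal/mol to +3.7 kcal/mol, a change of 0.5 kcal/mol. In this class, where 132 pairs of 150 reactions are counted, a reaction energy shifts by 0.9 kcal/mol in the median, a difference by 0.3 kcal/mol (sizes only); eight in ten differences change by 0.7 kcal/mol at most; ranking is possible in the gas phase for 92 pairs: in the conductor-like model of toluene the ranking comes out the same in 88, opposite in none, too close to call in 4; this pair was itself counted. If the pair is a new one of this class, no correction is applied: the difference in the gas phase is taken over in the conductor-like model of toluene, and eight times out of ten that misses by 0.7 kcal/mol or less; of the 92 ranked pairs the ranking survives in 88; for a single reaction energy the median shift is 0.9 kcal/mol, two times the difference's 0.3 kcal/mol or more; whether the continuum model is right in itself, these counts do not say. The rule, applied to this pair, misses by 0.5 kcal/mol, within the 0.7 kcal/mol allowed; the methylsulfonyl member stays the lower member, in the gas phase and in the conductor-like model of toluene.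

How often such an estimate holds was counted on some computed cases of the class; for further cases it may hold less often.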